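`CC(C)/[CH:8]=[S+:9]/[O-:1].FC(F)(F)C(F)(F)[CH:5]=[CH2:7]`

Look first at what sits on the reacting atoms, as you would at the board. On one side you have `CC(C)/[CH:8]=[S+:9]/[O-:1]`: C8 carries an isopropyl group and a double bond to S9, and S9 carries O1. On the other side you have an alkene with a bare methylene end, C7, and a substituted carbon, C5. That substituent is the one thing we change: pentafluoroethyl in `FC(F)(F)C(F)(F)[CH:5]=[CH2:7]`, methyl in `C[CH:5]=[CH2:7]`. Which new bonds do you need? C8-C5 forms, O1-C7 forms, and a ring of five atoms closes. The varied group therefore stands directly on an atom that gains a bond.

What should such a group do? The forecaster reasoned that the filled orbital of the dipole would meet the empty orbital of the alkene. It reasoned that the pentafluoroethyl group would pull that empty orbital down, and that an electron-poor alkene should react with a lower barrier. The methyl group was thought to be a weak donor. The forecaster judged that the size of the pentafluoroethyl group would take back part of the gain, and that joining C8 to the substituted carbon would blunt more of it. The forecaster expected the pentafluoroethyl member to have the lower barrier, and it guessed a figure for the gap.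

The level is ωB97M-V/def2-TZVP//B3LYP-D3(BJ)/def2-SVP in the gas phase and the energies are given in electronic energy, unless something else is named; a barrier is counted from the separated molecules. On the direction, the blind forecast that the pentafluoroethyl member would have the lower barrier holds: the barrier in electronic energy above the separated molecules at ωB97M-V/def2-TZVP//B3LYP-D3(BJ)/def2-SVP in the gas phase for the methyl member, 22.5 kcal/mol, is higher than that for the pentafluoroethyl member, 18.5 kcal/mol. As for the margin, the blind forecast of 1.5 kcal/mol for the gap by which the pentafluoroethyl member would lie below the other, both barriers taken in electronic energy above the separated molecules at ωB97M-V/def2-TZVP//B3LYP-D3(BJ)/def2-SVP in the gas phase, came out 2.5 kcal/mol too small. In the calculation, the barrier in electronic energy above the separated molecules at ωB97M-V/def2-TZVP//B3LYP-D3(BJ)/def2-SVP in the gas phase of the pentafluoroethyl member lies 4.0 kcal/mol below that of the methyl member. For comparison, the barrier in electronic energy above the separated molecules at B3LYP-D3(BJ)/def2-SVP in the gas phase for the pentafluoroethyl member, 5.9 kcal/mol, is lower than that for the methyl member, 11.6 kcal/mol.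

Now, what do the two transition states look like? Charges are IAO charges and bond orders are Wiberg bond orders in the IAO basis, at B3LYP-D3(BJ)/def2-SVP. The transition state is early in both members. The varied group sits on C5. The bond to ask about is C8-C5. In the optimised structures, C8-C5 at the transition state of the methyl member, 2.23 Å, is shorter than that bond at the transition state of the pentafluoroethyl member, 2.32 Å. And at the methylene end of the alkene? There, O1-C7 at the transition state of the pentafluoroethyl member, 2.01 Å, is shorter than that bond at the transition state of the methyl member, 2.15 Å. For the methyl member, at the transition state of the methyl member, C8-C5 and O1-C7 are about equally far along.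

What charges do you find on the alkene carbons? The charge on C5 at the transition state of the pentafluoroethyl member, -0.26 e, is more negative than that at the transition state of the methyl member, -0.15 e, and the charge on C7 at the transition state of the pentafluoroethyl member, -0.16 e, is more positive than that at the transition state of the methyl member, -0.20 e. Turn to the atoms of the other partner: the charge on C8 at the transition state of the methyl member, -0.27 e, and that at the transition state of the pentafluoroethyl member, -0.25 e, are about the same, and the charge on O1 at the transition state of the methyl member, -0.70 e, is more negative than that at the transition state of the pentafluoroethyl member, -0.67 e.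

Where does the step end? The reaction energy in electronic energy between the separate, relaxed molecules of the two sides at ωB97M-V/def2-TZVP//B3LYP-D3(BJ)/def2-SVP in the gas phase for the methyl member, -35.3 kcal/mol, is higher than that for the pentafluoroethyl member, -37.2 kcal/mol.

Does the C8-C5 distance at the transition state go along with the barrier here?

In this pair the lower barrier in electronic energy above the separated molecules at ωB97M-V/def2-TZVP//B3LYP-D3(BJ)/def2-SVP in the gas phase goes with the longer C8-C5 distance at the transition state.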